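Question: for the ring closure `COC(=O)[CH:9]=[N+:2]=[N-:8].C[C:4]#[C:6]Br>>COC(=O)[C@H:9]1[N:2]=[N:8][C:4](C)=[C:6]1Br`, how high is the barrier, how long are the two forming bonds at the transition state, and where along the path does that transition state lie?

On seeing the structures, the forecaster thought of a cycloaddition of a dipole to a triple bond. Read from the drawing, partner A is `COC(=O)[CH:9]=[N+:2]=[N-:8]`, which bears N2, N8 and C9, and partner B is `C[C:4]#[C:6]Br`, which bears C4 and C6. The bonds C9-C6 and N8-C4 form, and they close a ring of five atoms in `COC(=O)[C@H:9]1[N:2]=[N:8][C:4](C)=[C:6]1Br`. In that product C9 carries the ester group, C6 the bromine and C4 the methyl group.

The forecaster reasoned that C9 would be the nucleophilic end of the dipole. It reasoned that the bromine should pull electrons away from C6, so that C6 would be the readier carbon of the triple bond to accept them. The contact from C9 to C6 was therefore expected to be the tighter of the two at the transition state. The forecaster pictured N8 as the softer and less reactive terminus. It thought that the methyl group would enrich and shield C4, so that the contact from N8 to C4 should stay clearly longer.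

For the barrier, the forecaster judged the diazo ester to be a dipole of middling reactivity, and it judged the bromoalkyne to be only mildly activated. It argued that the triple bond would have to bend its substituents, which should cost energy on the way up. It assumed that the complex of the two molecules would lie somewhat below the separated molecules, and the climb was guessed from that complex. As the forecaster thought the ring closure would release a moderate amount of energy, it expected a transition state midway between the two ends of the path.

Now to the calculation, geometry first. The optimised saddle point has the reacting atoms in a ring of five, with the ester carbonyl group s-cis to the C9-N2 bond, and it shows a C9-C6 distance of 2.25 Å at the transition state. For this carbon-carbon contact, the forecast of 2.22 Å for C9-C6 came out 0.03 Å too short, which counts as a hit. The second contact joins the terminal nitrogen to the methyl-bearing carbon, and the same structure has an N8-C4 distance of 2.30 Å. The forecast of 2.55 Å for N8-C4 came out 0.25 Å too long. For scale, the finished ring shows a C9-C6 distance of 1.49 Å at the product end of the path and an N8-C4 distance of 1.43 Å.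

The energy question needs its conventions stated once: barriers are counted from the complex of the two partners; unless something else is named they are given in electronic energy, in the gas phase, at ωB97M-V/def2-TZVP//B3LYP-D3(BJ)/def2-SVP. What each molecule pays to reach the saddle-point shape is part of the climb, and the 18.6 kcal/mol of electronic energy to distort partner A, the 13.0 kcal/mol of electronic energy to distort partner B and the electronic interaction energy of -15.3 kcal/mol between them add up to the barrier of 16.3 kcal/mol in electronic energy above the separated molecules at B3LYP-D3(BJ)/def2-SVP in the gas phase. Counted from the complex, the calculation finds a barrier of 26.3 kcal/mol in electronic energy above the complex of the two partners at ωB97M-V/def2-TZVP//B3LYP-D3(BJ)/def2-SVP in the gas phase. On this height, the blind forecast of 19.0 kcal/mol for the barrier in electronic energy above the complex of the two partners at ωB97M-V/def2-TZVP//B3LYP-D3(BJ)/def2-SVP in the gas phase came out 7.3 kcal/mol too low. Beyond the saddle point comes a -46.5 kcal/mol reaction energy in electronic energy between the minima at the two ends of the path at ωB97M-V/def2-TZVP//B3LYP-D3(BJ)/def2-SVP in the gas phase.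

There remains the place of the transition state on the path, which is read from bond orders; bond orders are Wiberg bond orders in the IAO basis and charges are IAO charges, at B3LYP-D3(BJ)/def2-SVP. In these terms, C9-C6 has made 29% of its change in bond order at the transition state, and N8-C4 has made 23% of its change in bond order. On average the two forming bonds stand at 26% of their change in bond order. The bonds already present in the two molecules show a C9-N2 bond order of 1.27, a C6-C4 bond order of 2.47 and an N2-N8 bond order of 2.33. Along the path the bonds change in one stage. Concerning the position, the blind forecast that the transition state would be central does not hold: the transition state is early.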